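`Fc1ccc([C:9]#[N+:7][O-:8])cc1.C[C:4]#[CH:3]>>C[c:4]1[o:8][n:7][c:9](-c2ccc(F)cc2)[cH:3]1`

`Fc1ccc([C:9]#[N+:7][O-:8])cc1.FC(F)(F)[C:4]#[CH:3]>>Fc1ccc(-[c:9]2[n:7][o:8][c:4](C(F)(F)F)[cH:3]2)cc1`

The two reactions drawn here belong to one class: read from left to right, each is a 1,3-dipolar cycloaddition of a nitrile oxide to an alkyne.

The nitrile oxide is the same in both reactions: a fluorophenyl ring with the fluorine para to C9, and on C9 the nitrile oxide unit, drawn with a triple bond from C9 to N7, a positive charge on N7 and a negative charge on O8. The working end of the alkyne is shared as well: C3 carries a hydrogen and is triply bonded to C4. The two molecules join the same way in both members. Two new bonds form, C9-C3 and O8-C4, so the two ends of the nitrile oxide close onto the two alkyne carbons. C3-C4 and C9-N7, each a triple bond in its starting molecule, are ring bonds in the product. No atom leaves; everything in both starting molecules ends up in the product.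

The one change is the group on C4. In the methyl member the alkyne is propyne and C4 carries a methyl group; in the trifluoromethyl member the alkyne is trifluoropropyne and C4 carries a trifluoromethyl group. The changed group sits directly on a reacting atom: C4 is the carbon that takes up O8. Each product is an isoxazole, a ring of five atoms running C4, O8, N7, C9, C3. The group stays on C4, next to the ring oxygen, and the fluorophenyl ring stays on C9, with C3 and its hydrogen between those two carbons.

At 1.0 kcal/mol or less a gap counts as too close to call; the numbers compared are electronic energies in the gas phase; both members' barriers are counted from the separated molecules; the geometries come from B3LYP-D3(BJ)/def2-SVP for both levels.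

The methyl member's barrier stands at 16.0 kcal/mol and the trifluoromethyl member's at 14.5 kcal/mol at B3LYP/def2-SVP: the trifluoromethyl member has the lower barrier, by 1.5 kcal/mol.

The barriers at B3LYP-D3(BJ)/def2-SVP are 10.6 kcal/mol for the methyl member and 9.0 kcal/mol for the trifluoromethyl member; the trifluoromethyl member's is the lower by 1.6 kcal/mol.

From B3LYP/def2-SVP to B3LYP-D3(BJ)/def2-SVP the methyl member's barrier moves by -5.4 kcal/mol and the trifluoromethyl member's by -5.5 kcal/mol; the trifluoromethyl member's barrier less the methyl member's makes a gap of -1.5 kcal/mol before the change and of -1.6 kcal/mol after, a move of 0.1 kcal/mol.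

Over 182 counted pairs, made of 139 reactions of this class, a gap moves by 0.5 kcal/mol in the median where a barrier moves by 6.2 kcal/mol (sizes alone), and by 1.0 kcal/mol or less in eight pairs of ten; where the gap is called at B3LYP/def2-SVP, in 102 pairs, the order holds at B3LYP-D3(BJ)/def2-SVP in 87, turns in none and is too close to call in 15; the count takes in this pair too.

Should a further pair of this class come up, carry the gap over from B3LYP/def2-SVP to B3LYP-D3(BJ)/def2-SVP unchanged and allow 1.0 kcal/mol, which covers eight cases of ten; a barrier by itself moves by 6.2 kcal/mol in the median, at least twice as far as a gap (0.5 kcal/mol); the 1.0 kcal/mol comes from the spread of the gaps' moves and says nothing of the error of either level.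

The gap of this pair moves by 0.1 kcal/mol, which lies within the 1.0 kcal/mol that covers eight cases of ten; and the order stands: the lower barrier is the trifluoromethyl member's at B3LYP/def2-SVP and at B3LYP-D3(BJ)/def2-SVP.

How often such an estimate holds was counted on some computed cases of the class; for further cases it may hold less often.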